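The ring of reacting atoms at the saddle point has six atoms, and they belong to this reaction: `C[C:3](N)([NH2:9])[CH2:7][CH:6]=[CH2:1]>>[H]/[N:9]=[C:3](\C)N.[CH3:1][CH:6]=[CH2:7]`. In this step, as in every member of its class, a carbon-hydrogen bond forms, a carbon-carbon bond breaks, a hydrogen-nitrogen bond breaks, a carbon-carbon single bond becomes a double bond, a carbon-nitrogen single bond becomes a double bond and a carbon-carbon double bond becomes a single bond; the members are steps that start from one molecule, all from two public data sets and recomputed here. The sorting looks at the changing bonds and at which of them share an atom, at nothing beyond in the molecule; the members hold up to 10 non-hydrogen atoms.

The starting molecule is a geminal diamine: C3 carries two amino groups, a methyl group and an allyl chain. One of the amino nitrogens is N9, and H9 is one of its two hydrogens. The chain runs from C3 through the methylene carbon C7 to C6, which bears one hydrogen, and ends at the terminal methylene carbon C1, with the double bond between C6 and C1. The six atoms of the ring, in order, are H9, N9, C3, C7, C6 and C1. N9-H9 breaks and C1-H9 forms, with H9 passing from nitrogen to carbon. C3-C7 breaks, and the molecule comes apart in two. C3-N9 rises to a double bond, C6-C7 rises to a double bond, and C1-C6 drops to a single bond. Two molecules result: acetamidine, whose N9 bears a single hydrogen, and propene, whose C1 is now a methyl carbon holding the former H9 and whose C7 is the new methylene end.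

Both barriers count from the minimum at the reactant end of the path, at B3LYP-D3(BJ)/def2-SVP in the gas phase, with geometries and harmonic frequencies of that level; in this class one molecule passes through the saddle point. The energy that vibrations keep at absolute zero, the zero-point energy, differs between starting point and saddle point: that difference is added to the electronic barrier. This step has an electronic barrier of 33.1 kcal/mol; with zero-point energy it stands at 29.4 kcal/mol: a correction of -3.7 kcal/mol. Counted over 44 of the class's steps, the correction has a median of -4.6 kcal/mol; the middle four fifths reach from -5.4 kcal/mol to -3.5 kcal/mol; the step told here lies inside that range. To estimate a further step of this class, take 4.6 kcal/mol off its electronic barrier and expect to be within 1.1 kcal/mol, as for at least four in five counted steps. For this step the median correction gives 28.5 kcal/mol, the computed barrier 29.4 kcal/mol: a gap of 0.9 kcal/mol, inside the margin. On the same geometries the more reliable ωB97M-V/def2-TZVP gives this step an electronic barrier of 44.1 kcal/mol.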